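Student: What does this step take, and what does its transition state look like: `N1=CCC(=O)c2cnn([C@H:8]3C[C@H](O)[C@@H](CO)O3)c21.c12C(=O)[N:7](C(=O)c1cccc2)[O:1]>>n1(c2N=CCC(=O)c2cn1)[C:8]1O[C@H](CO)[C@@H](O)C1.C1(=O)c2c(cccc2)C([N:7]1[OH:1])=O`?

Tutor: On seeing these structures, the forecaster reasoned that the electrophilic oxygen radical of the phthalimide oxyl would take H8 from C8 of the substrate. The forecaster had the structures, the changing bonds, the method and what was asked, but no number. In kind, the step is a hydrogen atom transfer to the phthalimide N-oxyl radical. In the drawing, C8 carries H8, the ring oxygen of the sugar and a nitrogen of the fused ring, and O1 is bonded to N7. C8-H8 breaks and H8-O1 forms.

The forecaster argued that the lone pair of the ring oxygen would help the developing radical orbital at C8. It reasoned that the nitrogen of the fused ring would add delocalisation, and that the carbon-hydrogen bond would be weaker than an ordinary tertiary one. The forecaster judged that the ketone and imine units would make the fused ring electron-poor, and that the oxyl would get less polar help from such a donor. It expected C8 to have to flatten as well.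

The forecaster reasoned that the new oxygen-hydrogen bond would be fairly weak, since the oxyl should be stabilised. It concluded that the step would be about thermoneutral or slightly uphill. It pictured a nearly symmetric transition state, slightly late, with H8 a little closer to O1 than to C8. The forecaster reasoned that the loss of zero-point energy in the stretching mode would pull the electronic barrier down, and that tightening the two partners would push the free energy up by a similar or slightly larger amount.

Now to the calculation: barriers count from the partners' complex, as gas-phase free energy (low modes treated after Grimme, at 298 K and 1 atm). Both geometries and energies were produced by OrbMol v2, a neural network potential. The potential imitates ωB97M-V with def2-TZVPD. A small network trained on related steps at the potential's target DFT level corrected the electronic energies.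

Take the bond to carbon. On the reactant side, the computed structure has C8-H8 measuring 1.09 Å at the reactant end. The transition state shows a C8-H8 length of 1.31 Å. The guess of 1.32 Å for C8-H8 lay 0.01 Å too long.

Now the bond to oxygen. The same transition state has H8-O1 measuring 1.24 Å in the transition structure; the guess of 1.20 Å for H8-O1 turned out 0.04 Å too short. On the product side, the calculation finds H8-O1 measuring 0.98 Å at the product end of the path.

Look as well at the bond between N7 and O1, which shows N7-O1 measuring 1.25 Å in the path's first minimum, an N7-O1 distance of 1.32 Å at the saddle point and an N7-O1 distance of 1.36 Å at the product end of the path.

Now your first question, on the energies. The step comes with a reaction energy of 5.3 kcal/mol between the path's two minima, with the products still together as one complex. For the transfer of H8, the calculation gives an activation barrier of 18.2 kcal/mol, and the blind guess of 16.0 kcal/mol for the barrier turned out 2.2 kcal/mol too low. A single conformer and arrangement of the partners was followed, and a lower one is not ruled out. The drawing leaves out a hydrogen bond from a hydroxyl hydrogen that stays on its atom to a carbonyl oxygen (two bonds from N7), present at the transition state and at the end. The drawing leaves out a hydrogen bond from the former H8 to a ring nitrogen (two bonds from C8), present at the end. The drawing leaves out a hydrogen bond from H8 to a bridging oxygen of the substrate, present at the transition state. The thermal terms stem from the potential without the correction.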